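I start with the bonds in `C[C:6]#[N+:2][CH-:4][C:8](C1CCCC1)=[CH2:5]>>C[C:6]1=[N:2][CH:4]=[C:8](C2CCCC2)[CH2:5]1`. C6-C5 is the one bond that forms, and it closes the chain C6, N2, C4, C8, C5 into a ring. No bond breaks as drawn. C8-C5 drops to a single bond. C4-C8 rises to a double bond. C6-N2 is drawn triple on the left and double on the right. The left side carries a positive charge on N2 and a negative charge on C4. The right side carries no formal charges. The methyl group stays on C6, and the cyclopentyl ring stays on C8. I count the ring in the product: five atoms. Good, the structures are settled.

As drawn, from left to right, this step is a 1,5-electrocyclisation of a C-vinyl nitrile ylide.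

Now the energies. How high is the saddle point above the reactant? How much energy separates the two ends? How far do these numbers differ from level to level? I fix the ground rules before I answer. What follows is electronic energy at B3LYP-D3(BJ)/def2-SVP in the gas phase wherever nothing else is named, with each barrier counted from the reactant at its lowest located minimum. The saddle point and the minima on both sides were optimised at B3LYP-D3(BJ)/def2-SVP, and every other level here is a single point on those geometries.

I begin at home. The calculation finds a 14.2 kcal/mol barrier in electronic energy above the reactant at its lowest located minimum at B3LYP-D3(BJ)/def2-SVP in the gas phase. Beside it stands a reaction energy in electronic energy between the separate, relaxed molecules of the two sides at B3LYP-D3(BJ)/def2-SVP in the gas phase that comes to -41.0 kcal/mol.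

Next I take the dispersion term off. That leaves a 14.5 kcal/mol barrier in electronic energy above the reactant at its lowest located minimum at B3LYP/def2-SVP//B3LYP-D3(BJ)/def2-SVP in the gas phase. With it goes a reaction energy in electronic energy between the separate, relaxed molecules of the two sides at B3LYP/def2-SVP//B3LYP-D3(BJ)/def2-SVP in the gas phase that comes to -41.1 kcal/mol. At B3LYP-D3(BJ)/def2-SVP, in electronic energy, the D3(BJ) dispersion term moves the barrier, counted from the reactant at its lowest located minimum, by 0.3 kcal/mol, which counts as about the same.

Now I move on to three levels that share one functional, and I take them one basis set after another. The opening basis set brings a 14.3 kcal/mol barrier in electronic energy above the reactant at its lowest located minimum at M06-2X/6-31G(d)//B3LYP-D3(BJ)/def2-SVP in the gas phase. Beside it stands a reaction energy in electronic energy between the separate, relaxed molecules of the two sides at M06-2X/6-31G(d)//B3LYP-D3(BJ)/def2-SVP in the gas phase that comes to -49.2 kcal/mol. In electronic energy in the gas phase, the change from B3LYP-D3(BJ)/def2-SVP to M06-2X/6-31G(d)//B3LYP-D3(BJ)/def2-SVP moves the barrier, counted from the reactant at its lowest located minimum, by 0.1 kcal/mol, which counts as about the same.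

On to the second basis set. Here I get a 13.8 kcal/mol barrier in electronic energy above the reactant at its lowest located minimum at M06-2X/6-311+G(d,p)//B3LYP-D3(BJ)/def2-SVP in the gas phase. Alongside comes a reaction energy in electronic energy between the separate, relaxed molecules of the two sides at M06-2X/6-311+G(d,p)//B3LYP-D3(BJ)/def2-SVP in the gas phase that comes to -47.1 kcal/mol. In electronic energy in the gas phase, the change from B3LYP-D3(BJ)/def2-SVP to M06-2X/6-311+G(d,p)//B3LYP-D3(BJ)/def2-SVP moves the barrier, counted from the reactant at its lowest located minimum, by 0.4 kcal/mol, which counts as about the same.

Now the third basis set of the series. The calculation has a 14.5 kcal/mol barrier in electronic energy above the reactant at its lowest located minimum at M06-2X/def2-TZVP//B3LYP-D3(BJ)/def2-SVP in the gas phase. With it goes a reaction energy in electronic energy between the separate, relaxed molecules of the two sides at M06-2X/def2-TZVP//B3LYP-D3(BJ)/def2-SVP in the gas phase that comes to -46.0 kcal/mol. In electronic energy in the gas phase, the change from B3LYP-D3(BJ)/def2-SVP to M06-2X/def2-TZVP//B3LYP-D3(BJ)/def2-SVP moves the barrier, counted from the reactant at its lowest located minimum, by 0.3 kcal/mol, which counts as about the same.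

One level is left, and I take it on its own. It yields an 11.5 kcal/mol barrier in electronic energy above the reactant at its lowest located minimum at ωB97M-V/def2-TZVP//B3LYP-D3(BJ)/def2-SVP in the gas phase. Beside it stands a reaction energy in electronic energy between the separate, relaxed molecules of the two sides at ωB97M-V/def2-TZVP//B3LYP-D3(BJ)/def2-SVP in the gas phase that comes to -49.9 kcal/mol. In electronic energy in the gas phase, the change from B3LYP-D3(BJ)/def2-SVP to ωB97M-V/def2-TZVP//B3LYP-D3(BJ)/def2-SVP lowers the barrier, counted from the reactant at its lowest located minimum, by 2.7 kcal/mol.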